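The forecaster could see the two drawn molecules, the product, the list of bonds that change and the kind of energy that was asked for. It saw no geometry, no energy and no bond order from the calculation.

To name the players: partner A is `[CH2:2]=[CH:3][C:1](=[CH2:9])Br`, which bears C1, C2, C3 and C9, and partner B is `O=C1[CH:5]=[CH:8]C(=O)C(Cl)=C1`, which bears C5 and C8. In partner A the bromine sits on C1, with the methylene end C9 on one side and C3 on the other, and C3 carries the second methylene end, C2. In partner B the atoms C5 and C8 make up the ring double bond that bears only hydrogens, and each of them has a carbonyl carbon as neighbour; the chlorine stands on the other double bond of that ring. Two new bonds close a further ring: C2-C8 forms and C9-C5 forms. In the drawn product C2-C3 drops to a single bond, C1-C9 drops to a single bond, C8-C5 drops to a single bond, and C3-C1 rises to a double bond. The reacting atoms form a ring of six atoms at the saddle point, and the path treated is the endo one.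

The forecaster reasoned that the two carbonyl groups pull electron density away from C5 and C8, and that the chlorine adds a further pull. It thought that the bromine would disturb the four-carbon unit only weakly at its ends. From this pairing the forecaster expected an easier climb than an alkene lacking such groups would have. On the two new bonds, the forecaster judged C5 and C8 to be almost equivalent, so it expected any difference to come from the bromine side. It reasoned that donation from bromine would put some extra density on C9, so that C9-C5 should be the tighter contact and C2-C8 the wider one at the saddle point. With both contacts stretched and an easy climb, the forecaster expected an early transition state.

Now to the optimised saddle point, starting with the contact at the end remote from bromine. The structure has C2-C8 measuring 2.28 Å at the transition state. On that distance, the forecast of 2.32 Å for C2-C8 was 0.04 Å too long, which counts as a hit. At the methylene end next to the bromine-bearing carbon the geometry shows C9-C5 measuring 2.22 Å. The forecast of 2.20 Å for C9-C5 was 0.02 Å too short, which counts as a hit.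

How far have the bonds come at this point? A word on terms: by bond order is meant the Wiberg bond order in the IAO basis, by charge the IAO charge, at B3LYP-D3(BJ)/def2-SVP. By this count, C2-C8 stands at 32% of its change in bond order at the transition state, and C9-C5 stands at 36% of its change in bond order. As to where the saddle point lies along the way, the blind forecast that the transition state would be early holds: the transition state is early.

That leaves the height of the climb. The convention for the energies: what follows is electronic energy with zero-point energy at ωB97M-V/def2-TZVP on geometries from B3LYP-D3(BJ)/def2-SVP in the gas phase wherever nothing else is named, with each barrier counted from the separated molecules. The calculation gives a barrier in electronic energy with zero-point energy above the separated molecules at ωB97M-V/def2-TZVP//B3LYP-D3(BJ)/def2-SVP in the gas phase that comes to 14.5 kcal/mol. Set against this number, the blind forecast of 13.5 kcal/mol for the barrier in electronic energy with zero-point energy above the separated molecules at ωB97M-V/def2-TZVP//B3LYP-D3(BJ)/def2-SVP in the gas phase was 1.0 kcal/mol too low, which counts as a hit.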